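Note for later, the step as drawn: `C[C@@:6]1(c2ccccc2)[CH:5]=[CH:8][CH2:1][S:7]1(=O)=O>>C/[C:6](c1ccccc1)=[CH:5]/[CH:8]=[CH2:1].O=[S:7]=O`.

The forecaster's first thought on seeing these structures was that both ring bonds to sulfur would break at once. The step drawn here, read from left to right, is a cheletropic loss of sulfur dioxide from a 3-sulfolene to a diene.

Redoing this from the drawing: the ring has five atoms, S7, C6, C5, C8 and C1, and sulfur carries two oxygens. C6-S7 and C1-S7 break. C6-C5 rises to a double bond, C8-C1 rises to a double bond, and C5-C8 drops to a single bond. The two carbons bound to sulfur are unlike. C6 is quaternary and bears a methyl group and a phenyl group, while C1 is a plain methylene carbon.

The forecaster built its guess on the lengths from that difference. It argued that a sulfur bond to a carbon with two substituents should be longer and weaker in the reactant. The forecaster reasoned that the new double bond at C6 would gain from the methyl group and from conjugation with the phenyl ring. C6-S7 should therefore be stretched further than C1-S7 at the transition state. C1-S7 was expected to trail somewhat and still be clearly elongated.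

On the height of the barrier, the forecaster reasoned that a cyclic sulfone of this type would need heating. It also reasoned that the groups on C6 should bring the barrier down somewhat, since the incipient double bond there would be more substituted and conjugated with the aromatic ring. The forecaster judged the height from those two points.

For the look of the transition state, the forecaster pictured both bonds partly broken. The transition state should therefore be central, with the diene still short of planar.

Now the calculation, geometry before any energy. The optimised saddle point has a single imaginary frequency of 291i cm-1. The path has a single stage.

Take the bond to the quaternary carbon. The path starts from a C6-S7 distance of 1.91 Å at the reactant end of the path and the saddle point has a C6-S7 distance of 2.49 Å at the transition state. The forecast of 2.55 Å for C6-S7 came out 0.06 Å too long, which counts as a hit.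

Then the methylene side, where the computed path opens with a C1-S7 distance of 1.84 Å at the reactant end of the path and arrives at a C1-S7 distance of 2.22 Å at the transition state. The forecast of 2.25 Å for C1-S7 came out 0.03 Å too long, which counts as a hit.

Next, the motion across the saddle point itself. C6-S7 makes up 27% of the stretching of the two breaking bonds in the imaginary mode, and C1-S7 makes up 73% of the stretching of the two breaking bonds in the imaginary mode.

Before going on to the electrons, a note on terms: by bond order is meant the Wiberg bond order in the IAO basis, by charge the IAO charge, at B3LYP-D3(BJ)/def2-SVP. The two bonds to sulfur come out as C6-S7 with a bond order of 0.24 at the transition state and C1-S7 with a bond order of 0.39. Along the carbon chain the optimised structure has C6-C5 with a bond order of 1.33, C8-C1 with a bond order of 1.33 and C5-C8 with a bond order of 1.52.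

Charges go in pairs, each atom at both points. For sulfur the pair is S7 with a charge of 1.86 e at the reactant end of the path and S7 with a charge of 1.48 e at the transition state. For the quaternary carbon the pair is C6 with a charge of -0.13 e at the reactant end of the path and C6 with a charge of 0.01 e at the transition state. For the methylene carbon the pair is C1 with a charge of -0.44 e at the reactant end of the path and C1 with a charge of -0.35 e at the transition state.

How far have the bonds to sulfur come? C6-S7 has made 67% of its change in bond order, and C1-S7 has made 48% of its change in bond order. The two breaking bonds have made 57% of their change in bond order on average. On the look of the saddle point, the blind forecast that the transition state would be central holds: the transition state is central.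

Energies come at the end of these notes, and one convention covers them: barriers are counted from the minimum at the reactant end of the path; unless something else is named they are given in enthalpy, in the gas phase, at ωB97X-D/def2-TZVP//B3LYP-D3(BJ)/def2-SVP. For the balance of the whole step, the calculation has a 9.4 kcal/mol reaction energy in enthalpy between the minima at the two ends of the path at ωB97X-D/def2-TZVP//B3LYP-D3(BJ)/def2-SVP in the gas phase. The height of the step is a barrier in enthalpy above the minimum at the reactant end of the path at ωB97X-D/def2-TZVP//B3LYP-D3(BJ)/def2-SVP in the gas phase that comes to 29.0 kcal/mol. The blind forecast of 29.0 kcal/mol for the barrier in enthalpy above the minimum at the reactant end of the path at ωB97X-D/def2-TZVP//B3LYP-D3(BJ)/def2-SVP in the gas phase came out exactly right, which counts as a hit.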